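The structures as drawn settle where the change sits. The cyclopentyl member is `C1=CCSC(C2CCCC2)=C1` and the methoxycarbonyl member is `COC(=O)C1=CC=CCS1`; each is a six-membered ring that holds one sulfur atom. In labelled form, the cyclopentyl member opens as `C1CCC([C:7]2=[CH:9][CH:1]=[CH:8][CH2:3][S:4]2)C1>>C1CCC([C:7](=[S:4])/[CH:9]=[CH:1]\[CH:8]=[CH2:3])C1`, and the methoxycarbonyl member opens in the same way. S4-C3 breaks, between the sulfur and the saturated carbon C3. The varied group stands on C7, the other ring neighbour of S4, one atom removed from the breaking bond. C7 keeps its three neighbours, yet S4-C7 rises to a double bond and C9-C7 drops to a single bond, while C9-C1 and C8-C3 become double and C1-C8 becomes single. The group therefore sits on a carbon that turns into the thiocarbonyl carbon of the open chain.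

The forecaster reasoned that the cyclopentyl group would act as a neutral reference. The forecaster pictured the ester group as a conjugating acceptor and mistakenly supposed that it would draw on the sulfur lone pair through C7 and C9 and so stabilize the closed ring; in fact the ester and the sulfur, both on C7, are cross-conjugated, so the lone pair does not delocalize into the ester. From that mistaken premise, the forecaster reasoned that this push would be partly lost at the transition state and that the new conjugation would not yet be in place. It thought that some delocalization gained by the ester at the transition state would temper this effect. The forecaster concluded that the ester member should have the higher barrier and the cyclopentyl member the lower one, and it also guessed the size of the gap.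

The level here is ωB97M-V/def2-TZVP//B3LYP-D3(BJ)/def2-SVP in the gas phase and the kind of energy electronic energy, save where another is named; a barrier is measured from the reactant at its lowest located minimum. In the calculation, the blind forecast that the cyclopentyl member would have the lower barrier holds: the barrier in electronic energy above the reactant at its lowest located minimum at ωB97M-V/def2-TZVP//B3LYP-D3(BJ)/def2-SVP in the gas phase for the methoxycarbonyl member, 35.8 kcal/mol, is higher than that for the cyclopentyl member, 33.8 kcal/mol. As for the size of the separation, the blind forecast of 2.0 kcal/mol for the gap by which the cyclopentyl member would lie below the other, both barriers taken in electronic energy above the reactant at its lowest located minimum at ωB97M-V/def2-TZVP//B3LYP-D3(BJ)/def2-SVP in the gas phase, came out exactly right, which counts as a hit. In the computed energies, from one member to the other, the barrier in electronic energy above the reactant at its lowest located minimum at ωB97M-V/def2-TZVP//B3LYP-D3(BJ)/def2-SVP in the gas phase of the cyclopentyl member lies 2.0 kcal/mol below that of the methoxycarbonyl member.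

The question now moves to the transition state of each member, and the bond to ask about is S4-C3, the one drawn as breaking. The optimised structures give the distance: S4-C3 at the transition state of the methoxycarbonyl member, 2.64 Å, is longer than that bond at the transition state of the cyclopentyl member, 2.59 Å. How far that bond has gone is a matter of bond order, and the bond orders are of Wiberg's kind, in the IAO basis, at B3LYP-D3(BJ)/def2-SVP. On this measure, the share of its change in bond order that S4-C3 has made at the transition state of the methoxycarbonyl member, 77%, and that at the transition state of the cyclopentyl member, 74%, are about the same. As for the place of the saddle point on the path, the transition state is late in both members.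

The step ends at the open chains `C=C/C=C\C(=S)C1CCCC1` and `C=C/C=C\C(=S)C(=O)OC`. For these end points, the reaction energy in electronic energy between the reactant and the product, each at its lowest located minimum at ωB97M-V/def2-TZVP//B3LYP-D3(BJ)/def2-SVP in the gas phase for the cyclopentyl member, 20.6 kcal/mol, is lower than that for the methoxycarbonyl member, 25.3 kcal/mol. A second pair of barriers stands beside the first: the barrier in electronic energy above the reactant at its lowest located minimum at B3LYP-D3(BJ)/def2-SVP in the gas phase for the cyclopentyl member, 26.9 kcal/mol, is lower than that for the methoxycarbonyl member, 28.5 kcal/mol.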